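Student: In `c1cc([C:5]([CH:9]=[C:10]=[O:4])=[O:2])co1.FC(F)(F)[CH:8]=[O:6]>>FC(F)(F)[C@H:8]1[O:2][C:5](c2ccoc2)=[CH:9][C:10](=[O:4])[O:6]1`, how far along its path does the saddle point lie?

Tutor: Let us begin with the bonds. O2-C8 and C10-O6 have to be made, and neither of them exists in the two starting molecules. As drawn, no bond has to be broken outright: the other changes are changes of bond type between atoms that stay joined.

The step drawn here, read from left to right, is a [4+2] cycloaddition of an alpha-oxoketene with a carbonyl compound to a 1,3-dioxin-4-one.

Now take the two molecules in turn. One is `[O:4]=[C:10]=[CH:9][C:5](=[O:2])c1ccoc1`. Its chain starts at a furan ring, at a ring carbon one atom removed from the ring oxygen, and that ring carbon is joined to C5. C5 carries O2 as a ketone oxygen and is also bonded to C9. C9 bears one hydrogen and is drawn doubly bonded to C10, and C10 is drawn doubly bonded to O4. The stretch C9, C10 and O4 is the ketene unit.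

The other molecule is `[O:6]=[CH:8]C(F)(F)F`, trifluoroacetaldehyde. Its C8 bears one hydrogen and a trifluoromethyl group, and is drawn doubly bonded to O6.

Now let the two meet. O2 of the ketone joins C8 of the aldehyde, and O6 of the aldehyde joins C10 of the ketene. The four atoms O2, C5, C9 and C10 and the two atoms C8 and O6 thus make up a six-membered ring, in `[O:4]=[C:10]1[CH:9]=[C:5](c2ccoc2)[O:2][C@H:8](C(F)(F)F)[O:6]1`. Read around, that ring runs C8, O2, C5, C9, C10, O6 and back to C8.

The drawn bonds rearrange along the way. O2-C5 drops to a single bond, C9-C10 drops to a single bond, and C8-O6 drops to a single bond, while C5-C9 rises to a double bond. O4 is drawn doubly bonded to C10 on both sides of the arrow.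

Look also at what each reacting atom bears in the product. C8 stands between O2 and O6 and carries its hydrogen and the trifluoromethyl group; it is a stereocentre, drawn as one configuration. C5 carries the furan ring, C9 its one hydrogen, and C10 the oxygen O4.

A bond's progress is the share made of its change in Wiberg bond order from end to end of the path; the energies, electronic, in the gas phase, at B3LYP-D3(BJ)/def2-SVP, count from the complex of the two partners.

3.4 kcal/mol is the barrier, -27.3 kcal/mol the reaction energy.

The saddle point has O2-C8 at 1.99 Å (bond order 0.28) and C10-O6 at 2.15 Å (bond order 0.17).

On the mean the two forming bonds have come 22% of their way at the saddle point; the 179 steps of its class computed alike show a median of 23%, eight of ten between 17% and 31%: this step lies inside that span.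

These steps split at their median reaction energy, -23.6 kcal/mol: the more downhill half has its saddle points at a median of 21%, the other half at 26%: in this class the bonds have come less far at the saddle points of the more downhill steps; this step is of the more downhill half.

Three classes computed alike, in the order of their median reaction energies, each with that median and with the median of how far the bonds have come at its saddle points: 131 steps of the kind a 1,3-dipolar cycloaddition of an azomethine ylide to an alkyne: -67.7 kcal/mol, 20%; this step's own class, 179 steps: -23.6 kcal/mol, 23%; 70 steps of the kind a sulfoxide syn elimination: +1.4 kcal/mol, 50%.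

Eight of ten or more of the steps of this step's class keep within 8 points of its median; allow for as much on a next step of the class; less far the more downhill that next step is. At the more reliable ωB97M-V/def2-TZVP the median reaction energy for the sulfoxide syn elimination would be about +10 kcal/mol in place of +1.4 kcal/mol.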